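`Clc1ccccc1[N:7]=[N+:5]=[N-:3].C[C:8](C)=[CH:2]CC#N`

When the group on N7 of an azide changes from member to member, which other quantity changes along with the barrier? Here is the reaction for one member, and I want you to keep it in front of you: `Clc1ccccc1[N:7]=[N+:5]=[N-:3].C[C:8](C)=[CH:2]CC#N>>C[C:8]1(C)[N:3]=[N:5][N:7](c2ccccc2Cl)[C@@H:2]1CC#N`. Read the labels with me. The azide is a chain of three nitrogens, N7, N5 and N3, and the group that varies hangs on N7, at one end of that chain. The partner, `C[C:8](C)=[CH:2]CC#N`, is the same molecule in all five members. What does it bring? A carbon-carbon double bond between C2 and C8. C8 carries two methyl groups, and C2 carries one hydrogen and a methylene group that leads on to the cyano group.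

What has to happen? N7-C2 forms and N3-C8 forms, so the two ends of the azide chain close onto the two ends of the double bond. C2-C8 drops to a single bond, and N7-N5 drops to a single bond as well. The product holds a ring of five atoms: N7, N5, N3, C8 and C2. At the transition state, too, the reacting atoms form a ring of five atoms, and you can say this of every member.

Now, what differs? Three members have a benzene ring bonded directly to N7, and that ring bears one halogen. In `[N-:3]=[N+:5]=[N:7]c1ccccc1Cl`, the 2-chlorophenyl member, chlorine stands on the ring carbon beside the one that bears N7. In `[N-:3]=[N+:5]=[N:7]c1cccc(F)c1`, the 3-fluorophenyl member, fluorine stands one carbon beyond that position. In `[N-:3]=[N+:5]=[N:7]c1ccc(Cl)cc1`, the 4-chlorophenyl member, chlorine stands directly across the ring from N7. The other two members have a methylene carbon bonded to N7. In `C=CCN=[N+]=[N-]`, the allyl member, that carbon leads on to a carbon-carbon double bond. In `COCN=[N+]=[N-]`, the methoxymethyl member, it leads on to an oxygen that carries a methyl group. So every change sits on a group attached to a reacting atom, and you have two groups of members to keep apart.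

How high are the barriers? You need the ground rules before any number. Here the level is ωB97M-V/def2-TZVP//B3LYP-D3(BJ)/def2-SVP in the gas phase, energies are told in electronic energy and a barrier is measured from the separated molecules, save where something else is named. Begin with one clause from the calculation: the lowest barrier in electronic energy above the separated molecules at ωB97M-V/def2-TZVP//B3LYP-D3(BJ)/def2-SVP in the gas phase in the series is 18.8 kcal/mol, for the 2-chlorophenyl member. For the two members with a methylene carbon on N7, the barrier in electronic energy above the separated molecules at ωB97M-V/def2-TZVP//B3LYP-D3(BJ)/def2-SVP in the gas phase for the allyl member, 21.3 kcal/mol, and that for the methoxymethyl member, 20.8 kcal/mol, are about the same. Now the two other members with a benzene ring on N7: the barrier in electronic energy above the separated molecules at ωB97M-V/def2-TZVP//B3LYP-D3(BJ)/def2-SVP in the gas phase for the 3-fluorophenyl member, 19.9 kcal/mol, and that for the 4-chlorophenyl member, 19.9 kcal/mol, are about the same. Across all five, the calculation spans a range of 2.5 kcal/mol between the lowest and the highest value of the barrier in electronic energy above the separated molecules at ωB97M-V/def2-TZVP//B3LYP-D3(BJ)/def2-SVP in the gas phase in the series.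

You have the barriers, so take the other quantities one at a time. What about the energy of the whole reaction? The five members come in rising order of the reaction energy in electronic energy between the separate, relaxed molecules of the two sides at ωB97M-V/def2-TZVP//B3LYP-D3(BJ)/def2-SVP in the gas phase: the 2-chlorophenyl member, -35.5 kcal/mol; the methoxymethyl member, -34.2 kcal/mol; the 3-fluorophenyl member, -32.8 kcal/mol, and the 4-chlorophenyl member, -32.5 kcal/mol, and the allyl member, -32.1 kcal/mol, about the same.

Next we go to the transition state itself, and one convention comes with it: the charges are IAO charges and the bond orders are of Wiberg's kind, in the IAO basis, at B3LYP-D3(BJ)/def2-SVP. Where on the path does that point stand? The transition state is early in all five members.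

What do the two new bonds look like there? Take the bond to the carbon with the two methyl groups. The computed lengths come in rising order of the length of N3-C8 at the transition state: the 2-chlorophenyl member, 2.08 Å, and the 3-fluorophenyl member, 2.10 Å, and the 4-chlorophenyl member, 2.10 Å, and the allyl member, 2.10 Å, about the same; the methoxymethyl member, 2.15 Å. And the other new bond? With a benzene ring on N7, the optimised structures have N7-C2 measuring 2.15 Å at the transition state of the 2-chlorophenyl member, N7-C2 measuring 2.18 Å at the transition state of the 3-fluorophenyl member and N7-C2 measuring 2.18 Å at the transition state of the 4-chlorophenyl member. With a methylene carbon on N7, they have N7-C2 measuring 2.15 Å at the transition state of the allyl member and N7-C2 measuring 2.18 Å at the transition state of the methoxymethyl member.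

One quantity remains on our list. N7 bears the group that varies. The thing to ask about now is the charge on that atom at the transition state. With a benzene ring on it, the calculation finds N7 with a charge of -0.19 e at the transition state of the 2-chlorophenyl member, N7 with a charge of -0.19 e at the transition state of the 3-fluorophenyl member and N7 with a charge of -0.19 e at the transition state of the 4-chlorophenyl member. With a methylene carbon on it, you have N7 with a charge of -0.22 e at the transition state of the allyl member and N7 with a charge of -0.24 e at the transition state of the methoxymethyl member. Does the charge on N7 go along with the barrier here?

Among the five members, in every pair that differs in both, the lower barrier in electronic energy above the separated molecules at ωB97M-V/def2-TZVP//B3LYP-D3(BJ)/def2-SVP in the gas phase goes with the less negative charge on N7 at the transition state; in two further pairs the barrier differs though that charge does not.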